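A: What can be said about this barrier before anything is computed for this molecule? Let us begin with the drawings. The reactant is `C[O:6][C@@:8](C)(O)/[C:2](N)=[N:5]/O` and the product is `C[O:6][C@@:2]1(N)[N:5](O)[C@:8]1(C)O`.

B: Read the bonds off for me.

A: In the reactant the methoxy oxygen O6 sits on C8, which also carries a methyl group and a hydroxyl group. C8 is joined to C2, and C2 bears an amino group and a double bond to N5, whose other substituent is a hydroxyl group. In the product the methoxy group stands on C2. C8-O6 breaks and C2-O6 forms. C8-N5 forms as well, so a three-membered ring of C2, N5 and C8 closes. C2-N5 drops to a single bond.

B: The atoms that react are then C2, N5, C8 and O6, a ring of four atoms at the saddle point. Is there a set of related reactions to lean on, and by what do they belong to it?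

A: There is one, and its description comes next.

The members of the class share this much: C8-N5 and C2-O6 form, C8-O6 breaks, and C2-N5 changes its bond order, from one reactant molecule, in the RGD1 data set, computed anew at B3LYP-D3(BJ)/def2-SVP. Nothing else is shared by rule. The numbers of the class are counted over 47 of the reactions of this class from the RGD1 data set that we have computed anew, each with a path of our own that joins its two ends.

B: Geometry, then. Where do the changing bonds stand at those saddle points?

A: The set shows a median C8-N5 length of 2.21 Å at the transition states of the class. For the two bonds to oxygen the low ends of the spread are at hand: a 10th-percentile C2-O6 length of 1.59 Å and a 10th-percentile C8-O6 length of 1.67 Å.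

B: And what does that yield for our molecule, bond by bond?

A: For the ring-closing bond, the class card's estimate of 2.18 Å for C8-N5 at the transition state, made without this reaction, came out 0.13 Å too short. For the bond that takes up the methoxy oxygen, the class card's estimate of 1.72 Å for C2-O6 at the transition state, made without this reaction, came out 0.02 Å too long. For the bond that gives it up, the class card's estimate of 2.17 Å for C8-O6 at the transition state, made without this reaction, came out 0.17 Å too short.

B: I want the optimised saddle point itself beside those estimates.

A: It has C8-N5 at 2.31 Å and C2-O6 at 1.70 Å and C8-O6 at 2.34 Å at the transition state. Between the two bonds to oxygen, C8-O6 at the transition state, 2.34 Å, is longer than C2-O6, 1.70 Å.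

B: Lengths alone do not tell how far a bond has changed. Which of the three has come furthest?

A: A word on the measure: the bond orders are of Wiberg's kind, in the IAO basis, at B3LYP-D3(BJ)/def2-SVP. By that measure C8-O6 is further along than C2-O6 at the transition state, and C2-O6 is further along than C8-N5 at the transition state. As to its place on the path, this is a central transition state.

B: Now the energies. Under which convention?

A: Throughout, barriers are counted from the minimum at the reactant end of the path; unless something else is named they are given in electronic energy, in the gas phase, at ωB97M-V/def2-TZVP//B3LYP-D3(BJ)/def2-SVP. The anchor is a median barrier of the class of 63.2 kcal/mol in electronic energy above the minimum at the reactant end of the path. Beside it stands a median reaction energy of the class of 21.1 kcal/mol in electronic energy.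

B: How high does the card put this reaction, with the reaction itself kept out of the count?

A: Here the class card's estimate of 64.5 kcal/mol for the barrier in electronic energy above the minimum at the reactant end of the path at ωB97M-V/def2-TZVP//B3LYP-D3(BJ)/def2-SVP in the gas phase, made without this reaction, came out 5.3 kcal/mol too high.

B: How good is such an estimate across the counted set?

A: The test by leaving out gives a mean absolute error of 12.3 kcal/mol for the card's own estimate of the barrier in electronic energy (the median of the other members), each member left out in turn. In the same test, for 2% of the members the left-out estimate lies within two kcal/mol of the calculated barrier.

B: And the molecule's own energies?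

A: Between its two end points the path has a reaction energy of 30.4 kcal/mol in electronic energy between the minima at the two ends of the path at ωB97M-V/def2-TZVP//B3LYP-D3(BJ)/def2-SVP in the gas phase. The climb to the saddle point comes out as a 59.2 kcal/mol barrier in electronic energy above the minimum at the reactant end of the path at ωB97M-V/def2-TZVP//B3LYP-D3(BJ)/def2-SVP in the gas phase.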